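`CC(=O)[C:4]#[N+:7][O-:9].O=C(C(F)(F)F)[CH:5]=[CH2:1]`

Before any energy is trusted, what has to happen to the bonds? Two new bonds are needed: C4-C1 forms and O9-C5 forms. In `CC(=O)[C:4]#[N+:7][O-:9]` the carbon C4 is triply bonded to N7, which bears the oxide oxygen O9. In `O=C(C(F)(F)F)[CH:5]=[CH2:1]` the methylene carbon C1 is doubly bonded to C5, and C5 bears the trifluoroacetyl group. The product `CC(=O)[C:4]1=[N:7][O:9][C@H:5](C(=O)C(F)(F)F)[CH2:1]1` shows what becomes of the old bonds: C4-N7 drops to a double bond, and C1-C5 drops to a single bond. At the saddle point the reacting atoms C1, C4, N7, O9 and C5 form a ring of five atoms. That saddle point and the minima on both sides were optimised at B3LYP-D3(BJ)/def2-SVP in the gas phase; every other level named below is a single point on those structures.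

What must be fixed before a barrier means anything? The convention comes in here: unless something else is named, an energy here is an electronic energy at B3LYP-D3(BJ)/def2-SVP in the gas phase, and a barrier is counted from the separated molecules.

How high is the barrier, and how does the number read when a different basis set is put behind the same functional? The computed answer is that, with the saddle point and the minima on both sides kept as optimised at B3LYP-D3(BJ)/def2-SVP, the barrier in electronic energy above the separated molecules in the gas phase comes to 1.3 kcal/mol at B3LYP-D3(BJ)/def2-SVP, 0.1 kcal/mol at B3LYP-D3(BJ)/6-31G(d) and 4.1 kcal/mol at B3LYP-D3(BJ)/def2-TZVP.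

What does the step release once both bonds are closed? At the geometry's own level the calculation finds a -42.7 kcal/mol reaction energy in electronic energy between the separate, relaxed molecules of the two sides at B3LYP-D3(BJ)/def2-SVP in the gas phase. The second level yields a -46.2 kcal/mol reaction energy in electronic energy between the separate, relaxed molecules of the two sides at B3LYP-D3(BJ)/6-31G(d)//B3LYP-D3(BJ)/def2-SVP in the gas phase. The third yields a -37.8 kcal/mol reaction energy in electronic energy between the separate, relaxed molecules of the two sides at B3LYP-D3(BJ)/def2-TZVP//B3LYP-D3(BJ)/def2-SVP in the gas phase.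

Which way, and by how much, does each of the other two levels differ from the geometry's own in the barrier? Taking them in the same order, set against B3LYP-D3(BJ)/def2-SVP, B3LYP-D3(BJ)/6-31G(d)//B3LYP-D3(BJ)/def2-SVP lowers the barrier, counted from the separated molecules, by 1.2 kcal/mol, both in electronic energy in the gas phase. For the remaining level, set against B3LYP-D3(BJ)/def2-SVP, B3LYP-D3(BJ)/def2-TZVP//B3LYP-D3(BJ)/def2-SVP raises the barrier, counted from the separated molecules, by 2.9 kcal/mol, both in electronic energy in the gas phase. Outside that comparison, for steps of this kind the more reliable ωB97M-V/def2-TZVP puts the reaction energy about 12 kcal/mol lower than B3LYP-D3(BJ)/def2-TZVP does, which would make it about -50 kcal/mol for this step.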